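`O=[C:7]=[CH:1]Cl.C1[CH:2]=[CH:3]1`

Chlorine and one hydrogen sit on C1 and a doubly bonded oxygen sits on C7, in the reaction as drawn: `O=[C:7]=[CH:1]Cl.C1[CH:2]=[CH:3]1>>O=[C:7]1[C@@H:1](Cl)[C@@H:3]2C[C@H:2]12`. As drawn, from left to right, this step is a [2+2] cycloaddition of a ketene with an alkene to a cyclobutanone.

What are the two molecules? One is chloroketene, in which C1 is double-bonded to C7 and C7 is double-bonded to oxygen. The other is cyclopropene, a three-membered ring in which a methylene carbon links the two ends of the C2-C3 double bond. C2 and C3 each bear one hydrogen.

Which bonds change? Two bonds form: C1-C3 and C7-C2. C1-C7 drops to a single bond, and C2-C3 drops to a single bond.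

What is new in the product? A four-membered ring of C7, C1, C3 and C2 shares C2-C3 with the three-membered ring. C7 is now a ring carbonyl carbon, and C1 is a ring carbon bearing chlorine and hydrogen.

Barriers from the separated molecules, in electronic energy, in the gas phase, on geometries optimised at B3LYP-D3(BJ)/def2-SVP.

13.8 kcal/mol at M06-2X/def2-TZVP, 14.0 kcal/mol at ωB97M-V/def2-TZVP: this step's barrier moves by +0.2 kcal/mol between the two. Of its class 76 steps are computed alike: for them that move has a median of 0.0 kcal/mol, and eight of ten lie between -0.5 kcal/mol and +0.5 kcal/mol: this step lies inside that span. A small median move, 0.0 kcal/mol: the allowance is what to mind; for a next step of this class computed alike, add the class's median to its barrier at M06-2X/def2-TZVP and allow 0.5 kcal/mol either way for the barrier at ωB97M-V/def2-TZVP: in the class itself that held for eight of ten or more of the steps. If nothing is added, this step's barrier at M06-2X/def2-TZVP is 0.2 kcal/mol off the one at ωB97M-V/def2-TZVP; the sum with the median, 13.8 kcal/mol, is 0.2 kcal/mol off, within the allowance. The 76 steps counted include this step.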